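`N#CC/[CH:4]=[CH:9]/[CH2:3][B:2](Cl)Cl>>N#CC[C@H:4]([CH:9]=[CH2:3])[B:2](Cl)Cl`

`Cl[B:2](Cl)[CH2:3]/[CH:9]=[CH:4]/c1cccnc1>>Cl[B:2](Cl)[C@H:4](c1cccnc1)[CH:9]=[CH2:3]`

Read from left to right, both reactions drawn here are of one class: each is a 1,3-borotropic shift of an allylboron compound.

One group is all that changes between the two drawings: the cyanomethyl member has a cyanomethyl group on C4, and the 3-pyridyl member has a 3-pyridyl ring there, bonded to C4 through a ring carbon one atom away from the ring nitrogen. In the cyanomethyl member, a methylene carbon lies between C4 and the cyano group. The rest of the two starting materials is the same. B2 carries two chlorines and is bonded to the methylene carbon C3, C3 is bonded to C9, and C9 is double-bonded to C4, with C3 and the changed group drawn trans across that double bond.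

In both reactions, B2-C4 forms and B2-C3 breaks. Along the chain, C3-C9 rises to a double bond and C9-C4 drops to a single bond. The changed group sits directly on C4, one end of the new bond, and is bonded to neither C3 nor C9.

In each product, C4 bears boron with its two chlorines, one hydrogen, the changed group and a terminal vinyl group made up of C9 and C3. C4 is a stereocentre, drawn as one mirror form in each product.

No structure is optimised anew in the solvent model: the geometries are the gas-phase ones; the zero of both barriers is the reactant at its lowest located minimum; no lower barrier is named where the two lie within 1.0 kcal/mol; the barriers are given in electronic energy, all of them at B3LYP-D3(BJ)/def2-SVP.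

In the gas phase, the cyanomethyl member has a barrier of 24.7 kcal/mol and the 3-pyridyl member one of 26.1 kcal/mol: the cyanomethyl member has the lower barrier, by 1.4 kcal/mol.

The cyanomethyl member comes to a barrier of 22.1 kcal/mol in a conductor-like polarizable continuum model of acetonitrile, the 3-pyridyl member to one of 23.3 kcal/mol, a gap of 1.2 kcal/mol with the cyanomethyl member as the lower.

From the gas phase to the conductor-like model of acetonitrile the cyanomethyl member's barrier moves by -2.6 kcal/mol and the 3-pyridyl member's by -2.8 kcal/mol; the gap, the 3-pyridyl member's barrier less the cyanomethyl member's, goes from +1.4 kcal/mol to +1.2 kcal/mol: a move of 0.2 kcal/mol.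

Among 130 counted pairs that 95 reactions of the class form, by size, the median move is 2.6 kcal/mol for a barrier and 0.3 kcal/mol for a gap, and eight gaps of ten move by 0.5 kcal/mol or less; 88 of the pairs have a gap that is called in the gas phase: in the conductor-like model of acetonitrile the order is kept in 82 of these, turned round in none and too close to call in 6; this pair is among those counted.

For a further pair of this class, what the gap is in the gas phase serves as the estimate in the conductor-like model of acetonitrile, and eight of ten stay within 0.5 kcal/mol of that; the barriers themselves move at least twice as far: 2.6 kcal/mol in the median against 0.3 kcal/mol; how true the continuum model is lies outside these numbers.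

The gap of this pair moves by 0.2 kcal/mol, which lies within the 0.5 kcal/mol that covers eight cases of ten; the order of the two holds, with the cyanomethyl member the lower in the gas phase as in the conductor-like model of acetonitrile.

How often such an estimate holds was counted on some computed cases of the class; for further cases it may hold less often.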